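Let us draw the step and read the groups off it: `Br[c:8]1o[cH:4][cH:3][cH:6]1.N#Cc1cccc([CH:9]=[O:2])c1>>N#Cc1cccc([C@@H:9]2[C@@:8]3(Br)O[C@H:4]([CH:3]=[CH:6]3)[O:2]2)c1`. C8 carries the bromine and is bonded to the furan oxygen. C4 carries a hydrogen and is bonded to that same oxygen. C9 is the aldehyde carbon, bonded to O2 and to a benzene ring that also bears a cyano group. Two bonds form, C8-C9 and C4-O2. In the product the furan oxygen bridges C8 and C4. C6-C3 rises to a double bond, while C8-C6, C3-C4 and C9-O2 each drop to a single bond. The transition state is endo, and the reacting atoms form a ring of six atoms there. As drawn, from left to right, this step is a hetero-Diels-Alder reaction of a diene with a heterodienophile.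

What would we have said from the drawing alone? The forecaster reasoned that the furan would have to give up its ring stabilisation and that this would raise the barrier. It thought the carbonyl a poor partner, with a strong double bond to lose. It reasoned that the cyano group should make C9 more electrophilic and lower the barrier somewhat. The forecaster expected the new single bonds to be partly offset by the lost ring stabilisation and the lost carbonyl double bond.

We settle the ground rules at this point: the level is ωB97M-V/def2-TZVP//B3LYP-D3(BJ)/def2-SVP in the gas phase, the energies are given in electronic energy and a barrier is counted from the separated molecules, unless something else is named. For the saddle point the calculation gives a 21.9 kcal/mol barrier above the separated molecules, in electronic energy at ωB97M-V/def2-TZVP//B3LYP-D3(BJ)/def2-SVP in the gas phase. The blind forecast of 28.0 kcal/mol for the barrier in electronic energy above the separated molecules at ωB97M-V/def2-TZVP//B3LYP-D3(BJ)/def2-SVP in the gas phase turned out 6.1 kcal/mol too high.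

Now we walk along the kinds of energy. Zero-point energy is the vibrational energy that a molecule keeps even at absolute zero. With that term included we have a 23.1 kcal/mol barrier above the separated molecules, in electronic energy with zero-point energy at ωB97M-V/def2-TZVP//B3LYP-D3(BJ)/def2-SVP in the gas phase. The enthalpy comes out as a 22.5 kcal/mol barrier above the separated molecules, in enthalpy at ωB97M-V/def2-TZVP//B3LYP-D3(BJ)/def2-SVP in the gas phase. Free energy brings us to a 36.7 kcal/mol barrier above the separated molecules, in free energy (harmonic, 1 atm) at ωB97M-V/def2-TZVP//B3LYP-D3(BJ)/def2-SVP in the gas phase. Going from electronic energy to free energy (harmonic, 1 atm) at B3LYP-D3(BJ)/def2-SVP in the gas phase raises the barrier, counted from the separated molecules, by 14.8 kcal/mol. Next comes the treatment of the low modes, which gives a 37.7 kcal/mol barrier above the separated molecules, in free energy (low modes after Grimme, 1 atm) at ωB97M-V/def2-TZVP//B3LYP-D3(BJ)/def2-SVP in the gas phase. The standard state is our remaining switch, and it gives a 34.8 kcal/mol barrier above the separated molecules, in free energy (harmonic, 1 M) at ωB97M-V/def2-TZVP//B3LYP-D3(BJ)/def2-SVP in the gas phase. With both switches in place we have a 35.8 kcal/mol barrier above the separated molecules, in free energy (low modes after Grimme, 1 M) at ωB97M-V/def2-TZVP//B3LYP-D3(BJ)/def2-SVP in the gas phase.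

Where does the step lead? Our path has a reaction energy of 7.2 kcal/mol between the minima at the two ends of the path, in electronic energy at ωB97M-V/def2-TZVP//B3LYP-D3(BJ)/def2-SVP in the gas phase. We also find a reaction energy of 14.7 kcal/mol between the minima at the two ends of the path, in electronic energy at B3LYP-D3(BJ)/def2-SVP in the gas phase. We then note a reaction energy of 0.0 kcal/mol between the separate, relaxed molecules of the two sides, in electronic energy at ωB97M-V/def2-TZVP//B3LYP-D3(BJ)/def2-SVP in the gas phase. The blind forecast of -7.0 kcal/mol for the reaction energy in electronic energy between the separate, relaxed molecules of the two sides at ωB97M-V/def2-TZVP//B3LYP-D3(BJ)/def2-SVP in the gas phase turned out 7.0 kcal/mol too low.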